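Student: How high is the barrier when `CC(=O)OOC(N)=O` rearranges to `CC1(OC(N)=O)OO1`, and what does the transition state look like?

Tutor: Let me begin with what a forecaster thought on seeing only the two structures. The forecaster pictured the carbamoyl group walking from one oxygen to another while a small peroxide ring closes. It reasoned that the amino group should ease the transfer of the carbamoyl carbon somewhat. It also thought that the methyl group would help the neighbouring carbon a little in taking up the incoming oxygen. Still, the forecaster argued that a four-centre arrangement would give poor orbital overlap, so the barrier should be high. The forecaster judged the product to be costly in energy, and it concluded that the transition state should be late. The forecaster therefore expected the new ring bond to be partly made and the bond from the carbamoyl carbon to the peroxide oxygen to be clearly stretched.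

Now read the structures yourself, with the labels in place: `C[C:1](O[O:5][C:2](N)=O)=[O:6]>>C[C:1]1([O:6][C:2](N)=O)O[O:5]1`. In the reactant, C1 is the acetyl carbon; it carries a methyl group, the carbonyl oxygen O6 and one oxygen of the peroxide. The other peroxide oxygen is O5, and it is attached to the carbamoyl carbon C2, which bears the amino group and its own carbonyl oxygen. In the product C1 sits in a three-membered ring with both peroxide oxygens. To get there, C1-O5 forms and so does C2-O6, while C2-O5 breaks. The bond C1-O6 drops to a single bond. At the saddle point the reacting atoms C1, O6, C2 and O5 make up a ring of four atoms. On the course of the path, the path runs in one stage.

Take the geometry next, bond by bond. For the bond that closes the ring, the optimised saddle point has C1-O5 measuring 1.60 Å at the transition state, against C1-O5 measuring 1.37 Å at the product end of the path. On this distance, the blind forecast of 1.90 Å for C1-O5 at the transition state is 0.30 Å longer than the calculated value. The bond that the carbamoyl carbon gives up starts as C2-O5 measuring 1.40 Å at the reactant end of the path, and the saddle point shows C2-O5 measuring 1.91 Å at the transition state. The forecast of 1.85 Å for C2-O5 is 0.06 Å shorter than the calculated value and counts as a hit. The third bond is the one that hands C2 over to O6, and here C2-O6 at the transition state, 1.97 Å, is longer than C2-O5, 1.91 Å.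

Lengths tell only part of it, and bond orders tell how far each bond has come. A word on definitions: bond orders are Wiberg bond orders in the IAO basis and charges are IAO charges, at B3LYP-D3(BJ)/def2-SVP. For the ring closure, C1-O5 stands at 58% of its change in bond order at the transition state, and for the breaking bond, C2-O5 stands at 64% of its change in bond order. For the new bond to the carbamoyl carbon, C2-O6 stands at 30% of its change in bond order. In the calculation, along the path C2-O6 lags behind C2-O5. The former carbonyl bond appears as C1-O6 with a bond order of 1.39 at the transition state. The calculation further finds that on average the three forming and breaking bonds stand at 51% of their change in bond order. As to where the saddle point lies along the path, the blind forecast that the transition state would be late does not hold: the transition state is central.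

That leaves your question about the height. The convention comes before any energy: what follows is electronic energy at ωB97M-V/def2-TZVP on geometries from B3LYP-D3(BJ)/def2-SVP in the gas phase wherever nothing else is named, with each barrier counted from the minimum at the reactant end of the path. Between the two ends of the path there is a reaction energy in electronic energy between the minima at the two ends of the path at ωB97M-V/def2-TZVP//B3LYP-D3(BJ)/def2-SVP in the gas phase that comes to 19.5 kcal/mol. Two other functionals were tried on the same geometries. One gives a barrier of 65.7 kcal/mol in electronic energy above the minimum at the reactant end of the path at B3LYP-D3(BJ)/def2-SVP in the gas phase. Another gives a barrier of 67.9 kcal/mol in electronic energy above the minimum at the reactant end of the path at M06-2X/def2-TZVP//B3LYP-D3(BJ)/def2-SVP in the gas phase. The climb to the saddle point then comes out as a barrier of 64.8 kcal/mol in electronic energy above the minimum at the reactant end of the path at ωB97M-V/def2-TZVP//B3LYP-D3(BJ)/def2-SVP in the gas phase. Set against that value, the blind forecast of 45.0 kcal/mol for the barrier in electronic energy above the minimum at the reactant end of the path at ωB97M-V/def2-TZVP//B3LYP-D3(BJ)/def2-SVP in the gas phase lies 19.8 kcal/mol under the calculated value.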